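Both paths start from the same allyl ether, `CS(=O)(=O)[c:6]1[cH:12][cH:10][c:1]([O:4][CH2:3][CH:13]=[CH2:8])[cH:2][cH:7]1`, and both arrive at the same dienone, `C=CC[C@H]1C=C(S(C)(=O)=O)C=CC1=O`. Written out with its labels, the whole change can be read from the reaction: `CS(=O)(=O)[c:6]1[cH:12][cH:10][c:1]([O:4][CH2:3][CH:13]=[CH2:8])[cH:2][cH:7]1>>CS(=O)(=O)[C:6]1=[CH:12][C@H:10]([CH2:8][CH:13]=[CH2:3])[C:1](=[O:4])[CH:2]=[CH:7]1`. The oxygen O4 sits on the ring carbon C1 and carries the allyl chain through C3, and the chain runs on through C13 to its terminal carbon C8. C10 is a ring carbon next to C1, and the methylsulfonyl group stays on C6 throughout, across the ring from C1.

Follow the atoms round. C10-C8 forms and O4-C3 breaks. C1-O4 rises to a double bond, and O4 ends up as a ketone oxygen. C3-C13 rises to a double bond and C13-C8 drops to a single bond. The allyl chain has turned end for end: it was held by C3 and is now held by C8, with C3 as the new terminal methylene. In the ring, C10-C1 drops to a single bond, C10-C12 drops to a single bond and C12-C6 rises to a double bond. C10 picks up the chain, keeps its hydrogen and becomes a stereocentre. The benzene ring of the ether has become a cyclohexadienone.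

Both paths make and break these same bonds. The fork lies in the shape of the transition state. C10, C1, O4, C3, C13 and C8 form a ring of six atoms there, and a bond that changes lies outside it. On one path that ring is a chair, on the other a boat.

By bond order is meant the Wiberg bond order in the IAO basis, by charge the IAO charge, at B3LYP-D3(BJ)/def2-SVP. That leaves a short list of questions for the calculation. How long are C10-C8 and O4-C3 at each transition state? Which of the two has come further on each path? How high is each barrier above the reactant, and what sets the two structures apart?

Take the chair path. Its optimised structure has 2.21 Å for C10-C8 and 2.16 Å for O4-C3 at the chair transition state. Which bond has come further here? At the chair transition state, O4-C3 is further along than C10-C8.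

Now the boat path, with the same six atoms in the other shape. The saddle point there shows 2.27 Å for C10-C8 and 2.24 Å for O4-C3 at the boat transition state. The same question goes to this structure. At the boat transition state, C10-C8 is less advanced than O4-C3. How do the two structures stand between the ether and the dienone? The transition state is central in both paths.

Now the energy. Barriers are counted from the reactant at its lowest located minimum; unless something else is named they are given in electronic energy, in the gas phase, at ωB97M-V/def2-TZVP//B3LYP-D3(BJ)/def2-SVP. Both paths link the same ether to the same dienone, and the reaction energy in electronic energy between the separate, relaxed molecules of the two sides at ωB97M-V/def2-TZVP//B3LYP-D3(BJ)/def2-SVP in the gas phase on the chair path, 10.7 kcal/mol, and that on the boat path, 10.7 kcal/mol, are about the same. That leaves the two saddle points. In the calculation, going from the chair path to the boat path raises the barrier in electronic energy above the reactant at its lowest located minimum at ωB97M-V/def2-TZVP//B3LYP-D3(BJ)/def2-SVP in the gas phase by 4.3 kcal/mol, from 40.7 kcal/mol to 45.0 kcal/mol. The chair path is favoured over the boat path, of the paths computed. For the same two structures, the barrier in electronic energy above the reactant at its lowest located minimum at B3LYP-D3(BJ)/def2-SVP in the gas phase on the boat path, 38.1 kcal/mol, is higher than that on the chair path, 34.9 kcal/mol.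

What tells the two saddle points apart? The charges are the place to begin, on the four atoms at the ends of the two bonds that form and break. The two paths are about the same in the charge on C10, the charge on O4, the charge on C3 and the charge on C8, all at the transition state. The lengths come next. For the new bond, C10-C8 at the chair transition state, 2.21 Å, is shorter than that bond at the boat transition state, 2.27 Å. For the bond that breaks, O4-C3 at the boat transition state, 2.24 Å, is longer than that bond at the chair transition state, 2.16 Å.

Does the barrier go along with the O4-C3 distance at the transition state?

In this pair the lower barrier in electronic energy above the reactant at its lowest located minimum at ωB97M-V/def2-TZVP//B3LYP-D3(BJ)/def2-SVP in the gas phase goes with the shorter O4-C3 distance at the transition state.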